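We begin at the reactant end of the path, before any bond has started to change. The step as drawn is `FC(F)(F)O[CH2:3]/[CH:1]=[CH:7]\[CH:9]=[CH2:2]>>FC(F)(F)O/[CH:3]=[CH:1]/[CH:7]=[CH:9]\[CH3:2]`. As drawn, from left to right, this step is a [1,5]-sigmatropic hydrogen shift.

The reactant is an open chain of five carbons, running C3, C1, C7, C9, C2. Its two double bonds join C1 to C7 and C9 to C2, and a single bond joins C7 to C9, so the two double bonds are conjugated. The double bond between C1 and C7 is drawn cis, with C3 and C9 on the same side of it. C3 is a saturated carbon at one end of the chain: it holds two hydrogens, one of them H3, and the oxygen of a trifluoromethoxy group. C2, at the other end, is a methylene end that holds two hydrogens and is bonded to C9. C1, C7 and C9 each carry one hydrogen. The trifluoromethoxy group is the one substituent on the chain, and it stands on the carbon that gives up H3.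

One bond forms in this step, H3-C2, and one breaks, H3-C3. H3 thus passes from one end of the chain to the other. Between those two ends, C3-C1 rises to a double bond and C7-C9 rises to a double bond, while C1-C7 drops to a single bond and C9-C2 drops to a single bond. The oxygen stays bonded to C3 on both sides of the reaction.

The product is again an open chain of the same five carbons with two conjugated double bonds, now between C3 and C1 and between C7 and C9. The double bond between C7 and C9 is drawn cis, and the one between C3 and C1 is drawn trans. C3 is now a carbon of a double bond, holding one hydrogen and the oxygen of the trifluoromethoxy group. C2 has become a methyl group at the far end of the chain, and H3 is one of its three hydrogens. Read from the structures, the hydrogen count of C3 goes from two to one, and that of C2 from two to three.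

Energies are electronic, at B3LYP-D3(BJ)/def2-SVP in the gas phase, counted from the minimum at the reactant end of the path; how far a bond has come means the share made of its change in Wiberg bond order between the path's two ends. 30.2 kcal/mol is the barrier, -3.4 kcal/mol the reaction energy. The saddle point has H3-C2 at 1.42 Å (bond order 0.46) and H3-C3 at 1.44 Å (bond order 0.45). On the mean the two forming and breaking bonds have come 50% of their way at the saddle point; the 508 steps of its class computed alike show a median of 49%, eight of ten between 47% and 51%: this step lies at the upper edge of that span, within a point of its end. Cut in two at their median reaction energy, -3.4 kcal/mol, these steps stand so: the half with the lower reaction energies has its saddle points at a median of 49%, the other half at 50%: within a point of each other: in this class the two halves do not part; this step is of the half with the lower reaction energies. Taken class by class, 87 classes computed alike: the classes' saddle points lie at a median of 27% in the third with the most downhill median reaction energies (-107.9 kcal/mol to -31.5 kcal/mol), 39% in the middle third, 51% in the third at the uphill end (-9.5 kcal/mol to +39.7 kcal/mol); this step's class, at -3.4 kcal/mol, belongs to the last third; for related steps textbooks know this direction, the more downhill the earlier the saddle point, as the Hammond postulate. A next step of this step's class has 2 points to allow for around the class's median: eight of ten or more of its steps keep within that.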